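`C[C:4](=[S:1])[O:7][c:3]1ccc(-c2ccc(Br)cc2)cc1`

C3-S1 has to be made and C3-O7 has to be broken in the step drawn as `C[C:4](=[S:1])[O:7][c:3]1ccc(-c2ccc(Br)cc2)cc1>>C[C:4]([S:1][c:3]1ccc(-c2ccc(Br)cc2)cc1)=[O:7]`. The step drawn here, read from left to right, is a 1,3 shift of an aryl group from oxygen to sulfur in O-aryl thiono compounds.

What is the molecule on the left? It is a thionoacetate. C4 carries a methyl group, a double bond to S1 and a single bond to O7, and O7 links C4 to the ring carbon C3. S1 has C4 as its one partner, while O7 has two partners, C4 and C3.

What is the molecule on the right? It is a thioacetate. Here C4 has a double bond to O7 and a single bond to S1, and S1 links C4 to C3. O7 has C4 as its one partner.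

What happens between C4 and its two neighbours S1 and O7? As drawn, O7-C4 rises to a double bond and C4-S1 drops to a single bond. S1, C4 and O7 make a chain of three atoms on both sides, and C3 stands at one end of that chain on the left and at the other end on the right.

What sits at C3? C3 is a carbon of a benzene ring, and it bears no hydrogen. Two ring carbons are its neighbours. The ring carbon opposite C3 carries a second benzene ring, and this second ring has a bromine atom on the carbon opposite the link between the two rings.

One set of geometries, optimised at B3LYP-D3(BJ)/def2-SVP, serves both levels; reaction energies are differences between the reactant and the product, each at its lowest located minimum; the comparison is of electronic energies in the gas phase. From B3LYP-D3(BJ)/def2-SVP to ωB97M-V/def2-TZVP this step's reaction energy goes from -11.2 kcal/mol to -12.1 kcal/mol: the reaction energy shifts by -0.9 kcal/mol. Among the 253 steps counted for this class, the same change of level shifts the reaction energy by -1.4 kcal/mol in the median, by -1.9 kcal/mol to -1.0 kcal/mol in eight of ten; among those counted, this step lies over that span. With a further step of this class in hand, take 1.4 kcal/mol off the value at B3LYP-D3(BJ)/def2-SVP, and the result estimates that step's reaction energy at ωB97M-V/def2-TZVP, usually to within 0.5 kcal/mol, as far as that span reaches from the median; such a margin covers the move from one level to the other and says nothing of the error left at the second. Worked on this step, -11.2 kcal/mol less 1.4 kcal/mol makes -12.6 kcal/mol, against -12.1 kcal/mol at ωB97M-V/def2-TZVP; the two values lie 0.5 kcal/mol apart, inside the margin; taken over unchanged, the value at B3LYP-D3(BJ)/def2-SVP would lie 0.9 kcal/mol from the one at ωB97M-V/def2-TZVP; since the margin is the span's longer side, a step beyond the end nearer the median can still lie inside it.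

How often such an estimate holds was counted on some computed cases of the class; for further cases it may hold less often.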